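The forecaster could see the two structures, the bonds that change, the level of theory and the medium, and it could see no number of the calculation. What lay on view was the reaction as drawn, `[H]/N=[CH:8]\C.C=[C:1](C)[O:9]C>>C[OH:9].[H]/N=[C:8](\C)[C:1](=C)C`. Partner A is `[H]/N=[CH:8]\C`, which bears H8 and C8, and partner B is `C=[C:1](C)[O:9]C`, which bears C1 and O9. Read from the drawing, C8 carries H8, a methyl group and a double bond to nitrogen, and C1 carries a methyl group, a methylene end and the methoxy oxygen O9. In the product drawing C1 is joined to C8, the methoxy group has left as methanol, and the former H8 is bound to O9. Two bonds form, C1-C8 and O9-H8, and two break, C8-H8 and C1-O9. The nitrogen end and the methylene end appear unchanged on both sides of the arrow. The reacting atoms C1, C8, H8 and O9 form a ring of four atoms at the transition state. What the drawing leaves open is how high the step stands and what its saddle point looks like.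

From these structures the forecaster reasoned that a carbon-hydrogen bond would add across a vinylic carbon-oxygen bond in a four-centre group transfer. It argued that such an addition would be disfavoured by orbital symmetry in the same sense as a thermal two-plus-two cycloaddition. The forecaster reasoned that the hydrogen would have to migrate across the short edge of the square while the heavy atoms rearranged. It expected no cyclic stabilization of the kind an ene reaction would enjoy. The substituents were expected to modulate this only mildly. The forecaster guessed a figure for the barrier from that argument. The forecaster judged bond breaking and bond making to be roughly balanced, so it expected a transition state placed centrally. It guessed lengths for the two bonds at oxygen, with C1-O9 stretched and the forming O9-H8 still long.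

The height of the step is the first thing to settle. Throughout, barriers are counted from the complex of the two partners; unless something else is named they are given in electronic energy, in the gas phase, at ωB97M-V/def2-TZVP//B3LYP-D3(BJ)/def2-SVP. Distortion of the two partners gives a first account of the energy. The 40.8 kcal/mol of electronic energy to distort partner A, the 42.3 kcal/mol of electronic energy to distort partner B and the electronic interaction energy of 1.7 kcal/mol between them add up to the barrier of 84.8 kcal/mol in electronic energy above the separated molecules at B3LYP-D3(BJ)/def2-SVP in the gas phase. The electronic distortion energy of partner B at B3LYP-D3(BJ)/def2-SVP in the gas phase, 42.3 kcal/mol, is larger than that of partner A, 40.8 kcal/mol. The step itself comes out at a barrier of 94.4 kcal/mol in electronic energy above the complex of the two partners at ωB97M-V/def2-TZVP//B3LYP-D3(BJ)/def2-SVP in the gas phase. The blind forecast of 62.0 kcal/mol for the barrier in electronic energy above the complex of the two partners at ωB97M-V/def2-TZVP//B3LYP-D3(BJ)/def2-SVP in the gas phase was 32.4 kcal/mol too low. The step closes with a reaction energy in electronic energy between the minima at the two ends of the path at ωB97M-V/def2-TZVP//B3LYP-D3(BJ)/def2-SVP in the gas phase that comes to -9.7 kcal/mol.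

The geometry of the saddle point is the next question. For the new oxygen-hydrogen bond, the optimised path holds O9-H8 measuring 0.98 Å at the product end of the path and O9-H8 measuring 1.10 Å at the transition state. The forecast of 1.35 Å for O9-H8 was 0.25 Å too long. The carbon-oxygen bond that breaks shows C1-O9 measuring 1.36 Å at the reactant end of the path and C1-O9 measuring 1.72 Å at the transition state. Concerning that distance, the forecast of 1.95 Å for C1-O9 was 0.23 Å too long. The bond from carbon to the migrating hydrogen shows C8-H8 measuring 1.10 Å at the reactant end of the path and C8-H8 measuring 1.54 Å at the transition state. The new carbon-carbon bond shows C1-C8 measuring 2.08 Å and C1-C8 measuring 1.49 Å at the product end of the path.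

Charges and bond orders come next. Bond orders are Wiberg bond orders in the IAO basis and charges are IAO charges, at B3LYP-D3(BJ)/def2-SVP. On the migrating hydrogen the calculation places a charge of 0.13 e on H8 at the reactant end of the path and a charge of 0.31 e on H8 at the transition state. On the carbon that bears it stand a charge of 0.07 e on C8 at the reactant end of the path and a charge of -0.03 e on C8 at the transition state. Between the two molecules, partner A has given up 0.03 e of charge at the transition state, and partner B has taken up 0.03 e of charge at the transition state. The two bonds that form appear as C1-C8 with a bond order of 0.40 at the transition state and O9-H8 with a bond order of 0.52. The two that break appear as C8-H8 with a bond order of 0.27 and C1-O9 with a bond order of 0.57. In terms of progress, C8-H8 has covered 70% of the way to its product bond order, and O9-H8 has covered 68% of the way to its product bond order. Likewise, C1-O9 has covered 46% of the way to its product bond order, and C1-C8 has covered 38% of the way to its product bond order. On average the four forming and breaking bonds stand at 56% of their change in bond order. Regarding the look of the saddle point, the blind forecast that the transition state would be central holds: the saddle point is central.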